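`N[CH:9]([NH2:1])[CH2:2][CH:5]=O`

What happens to this molecule when it comes apart, and where does its amino group go?

Let us begin with the ring of four atoms in which the bonds change: N1, C9, C2 and C5. Go around it slowly. N1 is bonded to C9, C9 to C2, and C2 to C5. The fourth side of the ring, between C5 and N1, is the bond that has yet to be made.

Here is the reaction as drawn, with those atoms labelled: `N[CH:9]([NH2:1])[CH2:2][CH:5]=O>>N[CH:9]=[CH2:2].O=[CH:5][NH2:1]`. Read the left side with care. C9 carries two amino groups, and N1 is the nitrogen of one of them. C2 is a methylene carbon, and C5 is the carbonyl carbon that holds the oxygen. Now read the right side. One product, `[CH2:2]=[CH:9]N`, holds C9 and C2, and C9 keeps its other amino group there. The second product, `[NH2:1][CH:5]=O`, holds C5 with its oxygen, and N1 is now bonded to C5.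

Comparing the two sides tells you which bonds must change. N1-C5 forms. C2-C5 breaks, and C9-N1 breaks. C9-C2 rises to a double bond. So the amino group of N1 moves from C9 to C5, and the molecule splits into two pieces between C2 and C5.

That leaves two open questions. Where along the path does the transition state lie? And do the bonds change together or one after the other?

We need two conventions before we follow the path. To begin with, what follows is electronic energy at B3LYP-D3(BJ)/def2-SVP in the gas phase wherever nothing else is named, with each barrier counted from the minimum at the reactant end of the path. Also, bond orders are Wiberg bond orders in the IAO basis and charges are IAO charges.

Now take the first question. The transition state comes at 47% of the stretch of the path in which the bonds change, and judged by how far the bond changes have come, the transition state is central. How high is the top of the climb? The calculation finds a barrier in electronic energy above the minimum at the reactant end of the path at B3LYP-D3(BJ)/def2-SVP in the gas phase that comes to 43.7 kcal/mol. Beside it stands a barrier in electronic energy above the minimum at the reactant end of the path at ωB97M-V/def2-TZVP//B3LYP-D3(BJ)/def2-SVP in the gas phase that comes to 47.9 kcal/mol.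

Look next at the three ring bonds in the middle of the stretch, the new one and the two that are being lost. At 50% of the stretch of the path in which the bonds change the electronic energy at B3LYP-D3(BJ)/def2-SVP in the gas phase is 43.6 kcal/mol above the minimum at the reactant end of the path, with N1-C5 at 1.57 Å (bond order 0.80), C2-C5 at 1.67 Å (0.74), C9-N1 at 2.10 Å (0.33).

Now for the second question: how do these bonds move relative to one another? Along the path the bonds change in one stage. As for the sequence, along the path N1-C5 changes before C2-C5, and along the path C9-N1 changes before C2-C5.

Stay with the same three bonds and go on to the point where the stretch of bond change closes. At 100% of the stretch of the path in which the bonds change the electronic energy at B3LYP-D3(BJ)/def2-SVP in the gas phase is 11.6 kcal/mol above the minimum at the reactant end of the path, with N1-C5 at 1.40 Å (bond order 1.13), C2-C5 at 2.56 Å (0.04), C9-N1 at 2.73 Å (0.01). At 100% of that stretch the path is not yet at its end: the energy there lies 17.8 kcal/mol above the minimum at the product end of the path. The step has a -6.2 kcal/mol reaction energy in electronic energy between the minima at the two ends of the path at B3LYP-D3(BJ)/def2-SVP in the gas phase.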